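`N#CCC[C:4](CCC#N)=[O+:6][O-:3].[OH2:9]>>N#CCC[C:4](CCC#N)([O:6][OH:3])[OH:9]`

`N#CCC[C:4](CCC#N)=[O+:6][O-:3].C[OH:9]>>C[O:9][C:4](CCC#N)(CCC#N)[O:6][OH:3]`

Taken from left to right as drawn, each of the two reactions is an addition of the O-H bond of a single water or alcohol molecule across a carbonyl oxide, computed in the gas phase.

Both reactions have the same carbonyl oxide on the left-hand side: C4 carries two cyanoethyl chains and is double-bonded to O6, and O6 is joined to O3, with a formal positive charge on O6 and a formal negative charge on O3. Beside it stands a partner molecule with H9 on O9: water in the hydrogen member, methanol in the methyl member. The right-hand side of each member holds a single neutral molecule, with O6 and O9 both on C4 and with the former H9 on O3. In both members, two bonds are new on the right-hand side, C4-O9 and O3-H9. The O9-H9 bond is gone, and C4-O6 drops to a single bond. The one group that is changed stands on O9: a hydrogen atom in the hydrogen member, a methyl group in the methyl member. On the left-hand side this group shares O9 with H9, and on the right-hand side it shares O9 with C4. On each side it sits directly on an atom whose bonds change, and on the right-hand side C4 lies two bonds away from it.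

The same structures, those optimised in the gas phase, are used in both media; a difference of 1.0 kcal/mol or less is too close to call; above that, the lower reaction energy is the more negative or less positive one; neither the kind of energy nor the level changes: each number is an electronic reaction energy at B3LYP-D3(BJ)/def2-SVP; a reaction energy is, for both members, the difference between the separate, relaxed molecules of the two sides, left-hand side subtracted from right-hand side.

For the reaction energy in the gas phase the calculation returns -49.2 kcal/mol for the hydrogen member and -44.8 kcal/mol for the methyl member; the hydrogen member's reaction energy is the lower of the two, by 4.4 kcal/mol.

The hydrogen member's reaction energy in a conductor-like polarizable continuum model of toluene amounts to -44.5 kcal/mol, the methyl member's to -41.2 kcal/mol; the difference comes to 3.3 kcal/mol, and the lower value belongs to the hydrogen member.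

On paper, the methyl member's reaction forwards and the hydrogen member's backwards add up to an exchange, whose energy is the methyl member's reaction energy less the hydrogen member's.

The step from the gas phase to the conductor-like model of toluene changes the reaction energy of the hydrogen member by +4.7 kcal/mol and that of the methyl member by +3.6 kcal/mol; the difference was +4.4 kcal/mol and becomes +3.3 kcal/mol: a change of 1.1 kcal/mol.

From 119 reactions of this class 156 pairs were formed and counted: 0.3 kcal/mol is the median size of a difference's change, 3.5 kcal/mol that of a reaction energy's shift; in eight pairs out of ten the change is 0.7 kcal/mol or less; a lower member can be named in the gas phase in 99 pairs: in the conductor-like model of toluene the same member is lower in 93, the other in none, and the call is too close in 6; this pair is one of the pairs counted for the class.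

If a further pair from the class is to be judged, no correction is applied: the difference in the gas phase is taken over in the conductor-like model of toluene, and eight times out of ten that misses by 0.7 kcal/mol or less; the lower member stays the lower in 93 of 99 pairs that can be ranked; single reaction energies are shifted at least twice as much, 3.5 kcal/mol against 0.3 kcal/mol in the median; agreement between the two settings is counted; the accuracy of the continuum model is a separate matter.

For this pair the rule is off by 1.1 kcal/mol, a miss outside the 0.7 kcal/mol that covers eight pairs in ten; in the gas phase as in the conductor-like model of toluene, the lower reaction energy belongs to the hydrogen member.

How often such an estimate holds was counted on some computed cases of the class; for further cases it may hold less often.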